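Start with what sits on and beside the reacting atoms in `CO[B:4](OC)[CH2:5]/[CH:7]=[CH:3]/Cl.FC(F)C[CH:6]=[O:9]>>CO[B:4](OC)[O:9][C@@H:6](CC(F)F)[C@H:3](Cl)[CH:7]=[CH2:5]`. The step drawn here, read from left to right, is an allylboration of an aldehyde. The boron reagent, `CO[B:4]([CH2:5]/[CH:7]=[CH:3]/Cl)OC`, has B4 carrying two methoxy groups and the methylene carbon C5. Boron has three bonds as drawn, two to oxygen and one to carbon, and no formal charge. C5 is joined to C7, and C7 is double-bonded to C3, which bears one hydrogen and a chlorine. The alkene is drawn trans, with C5 and the chlorine on opposite sides of the double bond. The aldehyde, `[O:9]=[CH:6]CC(F)F`, has its carbon C6 double-bonded to O9. C6 also bears one hydrogen and a methylene group, and that methylene carries a difluoromethyl group.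

Two bonds form in this step. C3-C6 forms between the chlorine-bearing alkene carbon and the aldehyde carbon. B4-O9 forms between boron and the aldehyde oxygen. One bond breaks: C5-B4 breaks, which takes boron off the methylene carbon. Three bonds change order. C7-C5 rises to a double bond. C3-C7 drops to a single bond. O9-C6 drops to a single bond. At the saddle point, the calculation has B4, C5, C7, C3, C6 and O9 in a ring of six atoms, in a boat shape.

The product has a new terminal vinyl group made up of C7 and C5. C3 now bears the chlorine, a hydrogen, that vinyl group and C6. C6 now bears O9, and B4 bears three oxygens. C3 and C6 are both stereocentres, each drawn with a set configuration.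

Geometries from B3LYP-D3(BJ)/def2-SVP; on them electronic energies in the gas phase, barriers from the separated molecules. This step's barrier is 6.7 kcal/mol at B3LYP-D3(BJ)/def2-SVP and 13.6 kcal/mol at ωB97M-V/def2-TZVP: it moves by +6.9 kcal/mol. Its class, 56 steps computed alike, has a median of +7.0 kcal/mol for that change, with eight of ten from +5.5 kcal/mol to +8.9 kcal/mol: this step lies inside that span. Add the class's median to a barrier at B3LYP-D3(BJ)/def2-SVP: in eight of ten or more of these steps the sum lay within 1.9 kcal/mol of the barrier at ωB97M-V/def2-TZVP; on a next step of the class allow for as much. For this step too the sum came within the allowance: 13.7 kcal/mol, 0.1 kcal/mol from its barrier at ωB97M-V/def2-TZVP.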